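Five atoms make up the ring in which the bonds change at the saddle point, and the reaction as drawn shows which five: `[CH2:9]=[N+:3]=[N-:4].CC(C)[C:8](C)=[CH2:2]>>CC(C)[C@@:8]1(C)[N:4]=[N:3][CH2:9][CH2:2]1`. Three of them come from diazomethane, `[CH2:9]=[N+:3]=[N-:4]`: the carbon C9, the central nitrogen N3 and the end nitrogen N4. The other two come from the alkene, `CC(C)[C:8](C)=[CH2:2]`: the methylene end C2 and its double-bond neighbour C8. Diazomethane is drawn with a formal plus on N3 and a formal minus on N4, and with double bonds running from C9 through N3 to N4. The alkene is drawn with two hydrogens on C2, while C8 carries a methyl group and an isopropyl group.

Push the arrows round those five atoms and the bookkeeping is short. Two new bonds form. C9-C2 forms between the two methylene carbons, and N4-C8 forms between the end nitrogen and the substituted alkene carbon. C9-N3 drops to a single bond, and C2-C8 drops to a single bond. N3-N4 is drawn as a double bond on both sides of the arrow, and the formal charges on N3 and N4 are gone from the drawn product.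

That product, `CC(C)[C@:8]1(C)[CH2:2][CH2:9][N:3]=[N:4]1`, is a ring of five atoms as drawn, running C8, N4, N3, C9, C2 and back to C8. C2 and C9 are now neighbours in it, and each carbon of the old alkene ends up with four single bonds. C8 is a stereocentre with four different neighbours: N4, C2, the methyl group and the isopropyl group. Neither partner has a stereocentre as drawn, so the centre at C8 is new in this step. The hydrogens on C2 and C9 stay where they are, so no proton moves. The methyl and isopropyl groups are drawn unchanged on both sides, and every atom of the two partners is in the product.

Energies are electronic, at B3LYP-D3(BJ)/def2-SVP; the barrier is counted from the complex of the two partners; each number in a solvent rests on single points at the gas-phase geometries and is set against the gas phase; 0.5 kcal/mol or less counts as about the same. This step has a barrier of 18.4 kcal/mol in the gas phase in the calculation. In the conductor-like model acetonitrile lowers the barrier by 0.1 kcal/mol and toluene leaves it unchanged to the tenth of a kcal/mol: both count as about the same as in the gas phase. In SMD acetonitrile lowers the barrier by 1.0 kcal/mol and toluene lowers it by 0.8 kcal/mol. For acetonitrile SMD leaves the barrier 0.9 kcal/mol below the conductor-like model's, the larger of the two gaps between the models. Charges are IAO charges. The labelled atoms are C9, N3 and N4 of the diazo unit and C2 and C8 of the alkene as drawn, and at them C9-C2 and N4-C8 form while C9-N3 and C2-C8 drop to single bonds, with N3-N4 drawn double on both sides. Signs aside, the labelled atoms bear 0.36 e less charge at the transition state than at the reactant end of the path. In every 100 steps computed alike whose labelled atoms bear over 0.10 e less charge, signs aside, at the transition state, acetonitrile in the conductor-like model lowers the barrier in 31, raises it in 33 and leaves it about the same in 36: this step belongs to the 36 with about the same barrier; in SMD acetonitrile lowers this step's barrier.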